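`C[CH:7]=O.N[C:1](N)=[N:9]O`

Which bonds have to be made and broken among C7, H7, C1 and N9 in `C[CH:7]=O.N[C:1](N)=[N:9]O>>C[C:7](=O)[N:9](O)[CH:1](N)N`? A class here gathers steps in which the same bonds change; in this step a carbon-hydrogen bond forms, a carbon-nitrogen bond forms, a carbon-hydrogen bond breaks and a carbon-nitrogen double bond becomes a single bond; its fellow members are steps that start from two molecules, from a public data set, recomputed here. For the class it counts which bonds change and which of them share an atom, nothing else in the molecules; no member has more than 9 non-hydrogen atoms.

What are the two molecules? The first, `C[CH:7]=O`, is acetaldehyde: its carbonyl carbon C7 carries a methyl group, the doubly bonded oxygen and H7. The second, `N[C:1](N)=[N:9]O`, is hydroxyguanidine: C1 carries two amino groups and a double bond to N9, and N9 carries a hydroxyl group.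

What happens at each labelled atom? C7-H7 breaks, and H7 goes over to C1, where H7-C1 forms. C7-N9 forms between the carbonyl carbon of one molecule and the nitrogen of the other. C1-N9 drops to a single bond.

Which atoms take part in the ring? At the saddle point, C7, H7, C1 and N9 form a ring of four atoms.

What is new in the product? The product, `C[C:7](=O)[N:9](O)[CH:1](N)N`, is one molecule with the new bond C7-N9. C7 now bears N9 in place of H7, N9 bears three single bonds, to C7, C1 and the hydroxyl oxygen, and C1 bears the former H7 beside its two amino groups.

The geometries come from B3LYP-D3(BJ)/def2-SVP; the barriers, electronic energies in the gas phase, count from the separated molecules. -0.3 kcal/mol: by so much this step's barrier moves from M06-2X/def2-TZVP, 47.8 kcal/mol, to ωB97M-V/def2-TZVP, 47.5 kcal/mol. The class's own record, 32 steps computed alike: a median move of +0.1 kcal/mol, eight of ten from -1.1 kcal/mol to +0.7 kcal/mol: this step lies inside that span. In the median the class hardly moves, by +0.1 kcal/mol: what matters is the allowance; for a next step of this class computed alike, add the class's median to its barrier at M06-2X/def2-TZVP and allow 1.2 kcal/mol either way for the barrier at ωB97M-V/def2-TZVP: the sum lay that near in eight of ten or more of the steps counted. Left as it stands, this step's 47.8 kcal/mol at M06-2X/def2-TZVP lies 0.3 kcal/mol from its barrier at ωB97M-V/def2-TZVP; the class's median added gives a sum of 47.9 kcal/mol, 0.4 kcal/mol away: within the allowance; here the barrier at M06-2X/def2-TZVP taken as it is lies nearer than the sum. This step is itself among the 32 steps counted.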